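The bonds that have to change carry the atom labels of the reaction `CC(C)=[C:2]=[O:8].CO[C:3](C)=[C:6]=O>>CO[C@:3]1(C)[C:2](=C(C)C)[O:8][C:6]1=O`. The step drawn here, read from left to right, is a [2+2] cycloaddition of two ketenes to a 4-alkylidene beta-lactone (the diketene type). The dimethyl ketene `CC(C)=[C:2]=[O:8]` has two methyl groups on its terminal carbon; its central carbon is C2, and its oxygen is O8. The methoxy ketene `CO[C:3](C)=[C:6]=O` has a methoxy group and a methyl group on its terminal carbon C3, and its central carbon C6 carries an unlabelled oxygen. C3-C2 forms between the substituted terminal carbon of the methoxy ketene and the central carbon of the dimethyl ketene. C6-O8 forms between the central carbon of the methoxy ketene and the oxygen of the dimethyl ketene. C3-C6 drops to a single bond, and C2-O8 drops to a single bond. The double bond from C2 to the carbon with the two methyl groups stands on both sides of the arrow, and so does the double bond from C6 to its unlabelled oxygen. The methoxy and methyl groups stay on C3, and the two methyl groups stay on their carbon. The product `CO[C@:3]1(C)[C:2](=C(C)C)[O:8][C:6]1=O` holds a new four-membered ring of C3, C2, O8 and C6. In it C3 is a stereocentre, drawn as one configuration, with its methoxy and methyl groups and two ring bonds; C2 bears the exocyclic double bond; O8 is the ring oxygen; C6 is the lactone carbonyl carbon. The geometries come from B3LYP-D3(BJ)/def2-SVP; the barriers, electronic energies in the gas phase, count from the separated molecules. The barrier of this step: 20.6 kcal/mol at B3LYP/def2-SVP; 12.7 kcal/mol at B3LYP-D3(BJ)/def2-SVP; the move, -7.9 kcal/mol. Its class, 266 steps computed alike, has a median of -6.1 kcal/mol for that change, with eight of ten from -7.6 kcal/mol to -4.8 kcal/mol: this step lies under the lower end of that span. What to allow for on a next step of this class computed alike: 1.5 kcal/mol around the barrier at B3LYP/def2-SVP with the class's median added, as in eight of ten or more of these steps. On this step itself 20.6 kcal/mol with the median added gives 14.5 kcal/mol, 1.8 kcal/mol from the 12.7 kcal/mol at B3LYP-D3(BJ)/def2-SVP: outside that allowance.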